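`C[C:6]#[N+:4][O-:5].c1cncc([CH:9]=[CH2:2])c1`

Student: How high is the barrier of this cycloaddition, and how much does the number move when the level of theory changes?

Tutor: Begin with the ring of atoms in which the bonds change. At the saddle point the reacting atoms form a ring of five: C6, N4 and O5 from `CC#[N+][O-]`, and C9 and C2 from the vinyl group of `C=Cc1cccnc1`. Read the whole step from `C[C:6]#[N+:4][O-:5].c1cncc([CH:9]=[CH2:2])c1>>C[C:6]1=[N:4][O:5][CH2:2][C@H:9]1c1cccnc1`. The carbon C6 carries a methyl group and is drawn with a triple bond to N4, which bears a positive formal charge; O5 bears the negative one. In the alkene, C9 holds the pyridyl ring and C2 is the methylene end. Two new bonds are needed to reach `C[C:6]1=[N:4][O:5][CH2:2][C@H:9]1c1cccnc1`. C6-C9 forms, and O5-C2 forms. Within the partners, C6-N4 drops to a double bond and C9-C2 drops to a single bond. The product ring therefore has the pyridyl group on the carbon next to C6, and the oxygen on the methylene carbon.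

Now the open questions. How high does the saddle point stand above the two separate molecules? What do the other two functionals give for the same climb? Which way does each of them move the number, and by how much?

A convention comes before any energy: the level is B3LYP-D3(BJ)/def2-SVP in the gas phase and the energies are given in electronic energy, unless something else is named; a barrier is counted from the separated molecules. The saddle point and the minima on both sides were optimised there, and the other functionals were then applied as single points to those structures.

The calculation gives the barriers side by side: on the geometries optimised at B3LYP-D3(BJ)/def2-SVP, the saddle point's and those of the minima on both sides, the barrier in electronic energy above the separated molecules in the gas phase comes to 8.9 kcal/mol at PBE0-D3(BJ)/def2-SVP, 12.2 kcal/mol at ωB97X-D/def2-SVP and 9.0 kcal/mol at B3LYP-D3(BJ)/def2-SVP.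

The reaction energies deserve a paragraph of their own. At the geometry's own level the calculation gives a reaction energy of -39.9 kcal/mol in electronic energy between the separate, relaxed molecules of the two sides at B3LYP-D3(BJ)/def2-SVP in the gas phase. The next functional yields a reaction energy of -46.6 kcal/mol in electronic energy between the separate, relaxed molecules of the two sides at PBE0-D3(BJ)/def2-SVP//B3LYP-D3(BJ)/def2-SVP in the gas phase. The third yields a reaction energy of -46.7 kcal/mol in electronic energy between the separate, relaxed molecules of the two sides at ωB97X-D/def2-SVP//B3LYP-D3(BJ)/def2-SVP in the gas phase.

Then the shifts of the barrier, in the same order of functionals. According to the calculation, going from B3LYP-D3(BJ)/def2-SVP to PBE0-D3(BJ)/def2-SVP//B3LYP-D3(BJ)/def2-SVP, in electronic energy in the gas phase, moves the barrier, counted from the separated molecules, by 0.2 kcal/mol, which counts as about the same. For the other functional, going from B3LYP-D3(BJ)/def2-SVP to ωB97X-D/def2-SVP//B3LYP-D3(BJ)/def2-SVP, in electronic energy in the gas phase, raises the barrier, counted from the separated molecules, by 3.2 kcal/mol.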